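I start with what is drawn. The diene is `C=CC(=C)C(F)(F)F`, with labels `FC(F)(F)[C:1]([CH:8]=[CH2:2])=[CH2:5]`. C1 carries the trifluoromethyl group. C1 is joined to C8 and holds the methylene end C5. C8 holds the other methylene end, C2. The partner is `CN1C(=O)C=CC1=O`, with labels `CN1C(=O)[CH:4]=[CH:6]C1=O`. C4 and C6 sit in a five-membered ring. Each is next to a carbonyl group, and the ring nitrogen carries a methyl group.

Now the bonds. C2-C4 forms. C5-C6 forms. C2-C8 drops to a single bond. C1-C5 drops to a single bond. C4-C6 drops to a single bond. C8-C1 rises to a double bond. The product is `CN1C(=O)[C@H]2CC(C(F)(F)F)=CC[C@H]2C1=O`. At the saddle point the reacting atoms form a ring of six atoms, and the approach is exo.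

How high is the barrier? I fix the convention before any energy: what follows is electronic energy at B3LYP-D3(BJ)/def2-SVP in the gas phase wherever nothing else is named, with each barrier counted from the separated molecules. The optimised structures then yield a 7.1 kcal/mol barrier in electronic energy above the separated molecules at B3LYP-D3(BJ)/def2-SVP in the gas phase. The product side comes with a -51.5 kcal/mol reaction energy in electronic energy between the separate, relaxed molecules of the two sides at B3LYP-D3(BJ)/def2-SVP in the gas phase.

What do the other levels say for these same optimised structures? I take the nearest name to begin with. That single point gives a 17.1 kcal/mol barrier in electronic energy above the separated molecules at B3LYP/def2-SVP//B3LYP-D3(BJ)/def2-SVP in the gas phase. As for the shift, in electronic energy in the gas phase, the change from B3LYP-D3(BJ)/def2-SVP to B3LYP/def2-SVP//B3LYP-D3(BJ)/def2-SVP raises the barrier, counted from the separated molecules, by 10.0 kcal/mol.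

Next I change the basis set in the name. I get a 10.6 kcal/mol barrier in electronic energy above the separated molecules at B3LYP-D3(BJ)/def2-TZVP//B3LYP-D3(BJ)/def2-SVP in the gas phase. Here in electronic energy in the gas phase, the change from B3LYP-D3(BJ)/def2-SVP to B3LYP-D3(BJ)/def2-TZVP//B3LYP-D3(BJ)/def2-SVP raises the barrier, counted from the separated molecules, by 3.4 kcal/mol. The reaction energy there is a -44.0 kcal/mol reaction energy in electronic energy between the separate, relaxed molecules of the two sides at B3LYP-D3(BJ)/def2-TZVP//B3LYP-D3(BJ)/def2-SVP in the gas phase.

Then another functional in the name. The result is an 8.2 kcal/mol barrier in electronic energy above the separated molecules at PBE0-D3(BJ)/def2-TZVP//B3LYP-D3(BJ)/def2-SVP in the gas phase. Against the geometry's own level, in electronic energy in the gas phase, the change from B3LYP-D3(BJ)/def2-SVP to PBE0-D3(BJ)/def2-TZVP//B3LYP-D3(BJ)/def2-SVP raises the barrier, counted from the separated molecules, by 1.1 kcal/mol.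

Two names remain. For one, in electronic energy in the gas phase, the change from B3LYP-D3(BJ)/def2-SVP to ωB97X-D/def2-SVP//B3LYP-D3(BJ)/def2-SVP raises the barrier, counted from the separated molecules, by 4.2 kcal/mol. For the other, in electronic energy in the gas phase, the change from B3LYP-D3(BJ)/def2-SVP to ωB97M-V/def2-TZVP//B3LYP-D3(BJ)/def2-SVP raises the barrier, counted from the separated molecules, by 6.7 kcal/mol.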